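I start with what is drawn: `C[CH:2]=[O:7].N[CH2:1][CH:3](O)[OH:6]>>O[CH:3]=[O:6].C[CH:2]([OH:7])[CH2:1]N`. C3 carries two hydroxyl groups, and one of them is O6 with H6 on it. C3 also carries C1, a methylene carbon with an amino group on it. In the other partner, C2 is an aldehyde carbon. It carries a methyl group and is double-bonded to O7.

Now I list what must change. C1-C2 forms. H6-O7 forms. C3-C1 breaks. O6-H6 breaks. That makes two bonds formed and two broken. C3-O6 rises to a double bond. C2-O7 drops to a single bond. The reacting atoms are C1, C3, O6, H6, O7 and C2. At the transition state they form a ring of six atoms. The aminomethyl group moves from C3 to C2. H6 moves from O6 to O7. C2 ends up with a hydroxyl group, the methyl group and the aminomethyl group.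

Before any number, I ask what one would expect from these structures. A blind forecaster reasoned that moving a saturated carbon through such a ring would be hard. It reasoned that carbon would bridge two centres poorly. It expected the amino group to stabilise a partial negative charge on C1 only weakly. It thought the breaking carbon-carbon bond would be strong. It expected only a moderate driving force, and it concluded that the step would be costly. The forecaster reasoned that the proton would be the cheaper motion. It pictured O6 pushing electrons into C3-C1 as H6 slid toward O7. It expected O6-H6 to be stretched substantially before C1-C2 had formed much. It expected the carbon transfer to finish after the saddle. The net change should be roughly balanced in energy, so the transition state should sit near the middle of the path. It expected a single continuous stage through one saddle.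

I turn to the calculation. That is my ground from here on. What follows is electronic energy at B3LYP-D3(BJ)/def2-SVP in the gas phase wherever nothing else is named, with each barrier counted from the complex of the two partners. For the bonds, the bond orders are of Wiberg's kind, in the IAO basis.

I look at the gap between C1 and C2 and at where H6 stands on its way to O7. At 25% of the stretch of the path in which the bonds change the electronic energy at B3LYP-D3(BJ)/def2-SVP in the gas phase is 28.6 kcal/mol above the complex of the two partners, with C1-C2 at 2.52 Å (bond order 0.04), H6-O7 at 1.53 Å (0.15), C3-C1 at 1.75 Å (0.87), O6-H6 at 0.99 Å (0.71).

I go on to the top of the climb. Where does the transition state lie? The transition state lies at 52% of the stretch of the path in which the bonds change. Now the place of the saddle: the blind forecast that the transition state would be central holds: judged by how far the bond changes have come, the transition state is central.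

How high is that top? The calculation gives a barrier of 56.2 kcal/mol in electronic energy above the complex of the two partners at B3LYP-D3(BJ)/def2-SVP in the gas phase. Beside it stands a barrier of 63.1 kcal/mol in electronic energy above the complex of the two partners at ωB97M-V/def2-TZVP//B3LYP-D3(BJ)/def2-SVP in the gas phase. The blind forecast of 42.0 kcal/mol for the barrier in electronic energy above the complex of the two partners at B3LYP-D3(BJ)/def2-SVP in the gas phase lies 14.2 kcal/mol under the calculated value.

Do the bonds change together or one after the other? I compare O6-H6 with C1-C2. O6-H6 is half changed at 51% of the stretch of the path in which the bonds change, and C1-C2 is half changed at 59% of that stretch. On the sequence, the blind forecast that O6-H6 would change before C1-C2 along the path has the numbers leaning in its favour: they put O6-H6 ahead, though not by enough on every measure for a firm call. The forecast that the path would run in one stage holds: along the path the bonds change in one stage.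

I pass the saddle and look again at the same bonds at the close of the stretch. At 100% of the stretch of the path in which the bonds change the electronic energy at B3LYP-D3(BJ)/def2-SVP in the gas phase is 7.9 kcal/mol above the complex of the two partners, with C1-C2 at 1.69 Å (bond order 0.91), H6-O7 at 0.97 Å (0.78), C3-C1 at 2.60 Å (0.02), O6-H6 at 1.68 Å (0.10). The point at 100% of that stretch is not the path's end: its energy stands 22.8 kcal/mol above the minimum at the product end of the path. The whole path has a reaction energy in electronic energy between the minima at the two ends of the path at B3LYP-D3(BJ)/def2-SVP in the gas phase that comes to -14.9 kcal/mol. At this level and between these minima, the net change lies further downhill than the rough balance that the forecaster expected.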